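Let us put on the board what the forecaster had in front of it: `N#Cc1cccc(-c2ccc([C:2]3=[CH:8][C:7](=[O:1])[C:5](=[O:9])[O:3]3)cc2)c1>>N#Cc1cccc(-c2ccc([C:2]([CH:8]=[C:7]=[O:1])=[O:3])cc2)c1.[C-:5]#[O+:9]`. The forecaster thought first of the two adjacent carbonyls in the ring. It reasoned that such a ring should be primed to lose a small stable fragment.

As drawn, from left to right, this step is a loss of carbon monoxide from a furan-2,3-dione to an alpha-oxoketene.

Now we read the drawing slowly, the way anybody can with a marker in hand. The ring on the left has five atoms. Going round it from the oxygen, O3 is bonded to C2, C2 is double-bonded to C8, C8 is bonded to C7, C7 is bonded to C5, and C5 is bonded back to O3. C2 carries the aryl ring, and the next aryl ring out bears the cyano group. C7 carries O1 and C5 carries O9, each as a carbonyl oxygen. Two bonds break, O3-C5 and C5-C7, and both of them end at C5, so C5 departs with O9 as carbon monoxide, and C5-O9 rises to a triple bond. Everything else stays in the other product. There, O3-C2 rises to a double bond, C8-C2 drops to a single bond and C7-C8 rises to a double bond. That gives us a chain of C2, C8 and C7 with O3 at one end and O1 at the other. No bond of the aryl rings or of the cyano group is drawn any differently on the right.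

What did the forecaster make of this? The forecaster reasoned that the step would still demand a reorganisation of the pi system, and that this demand would set the height of the barrier. On the lengths, the forecaster judged O3-C5 to be the weaker and more polar partner. It expected O3-C5 to be the more stretched of the two at the saddle point. It expected the bond between the two carbonyl carbons to stretch moderately and to stay the shorter one. The forecaster pictured both bonds clearly stretched but still short of dissociation. It concluded that the transition state would be central.

Now we turn to the calculation, and we begin with the height of the climb. We fix the convention on the corner of the board: barriers are counted from the reactant at its lowest located minimum; unless something else is named they are given in electronic energy, in the gas phase, at M06-2X/def2-TZVP//B3LYP-D3(BJ)/def2-SVP. For the step we have drawn, the calculation gives a 29.1 kcal/mol barrier in electronic energy above the reactant at its lowest located minimum at M06-2X/def2-TZVP//B3LYP-D3(BJ)/def2-SVP in the gas phase. The blind forecast of 33.0 kcal/mol for the barrier in electronic energy above the reactant at its lowest located minimum at M06-2X/def2-TZVP//B3LYP-D3(BJ)/def2-SVP in the gas phase came out 3.9 kcal/mol too high. For the other side of the step, we write down a 14.8 kcal/mol reaction energy in electronic energy between the separate, relaxed molecules of the two sides at M06-2X/def2-TZVP//B3LYP-D3(BJ)/def2-SVP in the gas phase.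

What does the top of the climb look like? The optimised saddle point has a single imaginary frequency of 261i cm-1. We take the two bonds at C5 one at a time. Starting from an O3-C5 distance of 1.39 Å at the reactant end of the path, the carbon-oxygen bond reaches an O3-C5 distance of 2.07 Å at the transition state. The forecast of 2.05 Å for O3-C5 came out 0.02 Å too short, which counts as a hit. The carbon-carbon bond opens from a C5-C7 distance of 1.56 Å at the reactant end of the path to a C5-C7 distance of 2.08 Å at the transition state. The forecast of 1.80 Å for C5-C7 came out 0.28 Å too short. Now the motion across the saddle point: O3-C5 makes up 35% of the stretching of the two breaking bonds in the imaginary mode, and C5-C7 makes up 65% of the stretching of the two breaking bonds in the imaginary mode.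

We turn to the electrons at this point: the bond orders are of Wiberg's kind, in the IAO basis and the charges are IAO charges, at B3LYP-D3(BJ)/def2-SVP. At C5 the calculation leaves a bond order of 0.25 for O3-C5 at the transition state and a bond order of 0.36 for C5-C7. The remaining chain shows a bond order of 1.55 for O3-C2, a bond order of 1.20 for C8-C2 and a bond order of 1.45 for C7-C8. The departing fragment has a bond order of 2.39 for C5-O9, and the ketene end has a bond order of 1.95 for C7-O1.

Three atoms deserve a column each on the board. O3 carries a charge of -0.32 e on O3 at the reactant end of the path and then a charge of -0.42 e on O3 at the transition state. For C5 the column holds a charge of 0.47 e on C5 at the reactant end of the path and then a charge of 0.27 e on C5 at the transition state. C7 has a charge of 0.29 e on C7 at the reactant end of the path and then a charge of 0.43 e on C7 at the transition state.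

How far have the two breaking bonds come at the top? O3-C5 stands at 76% of its change in bond order, and C5-C7 stands at 59% of its change in bond order. At the transition state, C5-C7 is less advanced than O3-C5. The path has a single stage. The two breaking bonds have made 67% of their change in bond order on average at the transition state. The blind forecast that the transition state would be central does not hold: this is a late transition state.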